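Which bonds have to be made, and which broken, between the labelled atoms of this step: `c1ccc([C:2]#[N+:5][CH2-:8])cc1.Brc1ccc([C:6]#[CH:7])cc1>>Brc1ccc([C:6]2=[CH:7][C:2](c3ccccc3)=[N:5][CH2:8]2)cc1`?

The step drawn here, read from left to right, is a 1,3-dipolar cycloaddition of a nitrile ylide to an alkyne.

Two bonds have to be made, C2-C7 and C8-C6, and none is broken. Let us take the molecules one at a time. On the left stands `[CH2-:8][N+:5]#[C:2]c1ccccc1`, the nitrile ylide. Its chain of three atoms runs from C2 through N5 to C8. C2 carries a phenyl ring and has a triple bond to N5, which bears a formal positive charge. N5 has a single bond to C8, a methylene end with a formal negative charge. Beside it stands `[CH:7]#[C:6]c1ccc(Br)cc1`, the alkyne. Its triple bond joins C6 and C7. C6 carries a benzene ring with a bromine atom opposite the point of attachment, and C7 carries one hydrogen.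

On the right stands one molecule, `Brc1ccc([C:6]2=[CH:7][C:2](c3ccccc3)=[N:5][CH2:8]2)cc1`, with no formal charge on any atom. The new bond C2-C7 joins the carbon bearing the phenyl ring to the hydrogen-bearing carbon of the alkyne. The new bond C8-C6 joins the methylene end to the carbon bearing the bromophenyl ring. With these two bonds a five-membered ring closes, and it holds one nitrogen atom and four carbon atoms. C7-C6 is drawn as a double bond in this ring, where the alkyne has its triple bond. The carbon-nitrogen bond at C2 is drawn as a double bond too, where the ylide has its triple bond.

Both levels are run on one set of geometries, from B3LYP-D3(BJ)/def2-SVP; all energies are electronic energies in the gas phase; each reaction energy is taken between the separate, relaxed molecules of the two sides.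

The reaction energy of this step is -94.5 kcal/mol at B3LYP-D3(BJ)/def2-SVP, -88.6 kcal/mol at B3LYP-D3(BJ)/def2-TZVP; that is a shift of +5.9 kcal/mol.

Among the 296 steps counted for this class, the shift has a median of +5.6 kcal/mol, eight of ten from +5.1 kcal/mol to +6.4 kcal/mol; this step is among those counted and lies inside that span.

For a further step of this class, add 5.6 kcal/mol to the value at B3LYP-D3(BJ)/def2-SVP, and the result estimates that step's reaction energy at B3LYP-D3(BJ)/def2-TZVP, with a margin of 0.8 kcal/mol (how far that span reaches from its median); it is the shift's spread that the margin measures: how near either level comes to the true value is another matter.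

Applied to this step, the rule turns -94.5 kcal/mol into -88.9 kcal/mol (plus 5.6 kcal/mol); the calculation at B3LYP-D3(BJ)/def2-TZVP has -88.6 kcal/mol, 0.3 kcal/mol away, inside the margin. This step's reaction energy is better taken from ωB97M-V/def2-TZVP, which on the same geometries gives -97.0 kcal/mol.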